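`CC(=O)c1ccc([C@H:7]2[CH2:1][C:8](=O)[O:2]2)cc1>>CC(=O)c1ccc([CH:7]=[CH2:1])cc1.O=[C:8]=[O:2]`

`O=[C:8]1[CH2:1][C@H:7](c2ccncc2)[O:2]1>>O=[C:8]=[O:2].c1cc([CH:7]=[CH2:1])ccn1`

Read from left to right, both reactions drawn here are of one class: each is a loss of carbon dioxide from a beta-lactone ([2+2] cycloreversion to an alkene).

The single change between the two structures is the group on C7. The 4-acetylphenyl member carries a benzene ring there, with an acetyl group para to C7; the 4-pyridyl member carries a pyridine ring, joined through the carbon para to the ring nitrogen. Each reactant holds a four-membered ring of C7, C1, C8 and O2. C7 bears one hydrogen and the aryl group, C1 is a methylene, C8 is the carbonyl carbon with its exocyclic oxygen, and O2 is the ring oxygen, bonded to C8 and C7. In both reactions C1-C8 and C7-O2 break. C1-C7 rises to a double bond, and O2-C8 rises to a double bond. The changed group sits directly on C7, an atom that loses its bond to O2, and the atoms of the aryl ring stand outside the bonds that break. The products are carbon dioxide, built from C8, O2 and the carbonyl oxygen, and an alkene in which C7 and C1 are the vinyl carbons, with the aryl group still on C7.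

The zero of both barriers is the reactant at its lowest located minimum; a gap is called only where it is larger than 1.0 kcal/mol; each structure is the one optimised at B3LYP-D3(BJ)/def2-SVP, whatever the level of its energy; electronic energy and the gas phase apply to every barrier here. At M06-2X/def2-TZVP, the 4-acetylphenyl member has a barrier of 40.9 kcal/mol and the 4-pyridyl member one of 42.8 kcal/mol, a gap of 1.9 kcal/mol with the 4-acetylphenyl member as the lower. At ωB97M-V/def2-TZVP the barrier is 40.3 kcal/mol for the 4-acetylphenyl member and 42.0 kcal/mol for the 4-pyridyl member; between the two lies a gap of 1.7 kcal/mol, the 4-acetylphenyl member being the lower. From M06-2X/def2-TZVP to ωB97M-V/def2-TZVP the 4-acetylphenyl member's barrier moves by -0.6 kcal/mol and the 4-pyridyl member's by -0.8 kcal/mol; the gap between the two, counted as the 4-pyridyl member's barrier less the 4-acetylphenyl member's, changes from +1.9 kcal/mol to +1.7 kcal/mol, by 0.2 kcal/mol. For the 196 pairs counted in this class, which 106 reactions make up, by size, the median move is 0.6 kcal/mol for a barrier and 0.3 kcal/mol for a gap, and eight gaps of ten move by 0.5 kcal/mol or less; the order that is called at M06-2X/def2-TZVP, in 145 pairs, stands at ωB97M-V/def2-TZVP in 139, is turned round in none and is too close to call in 6; the count takes in this pair too. Turning to a further pair of the class, take the gap at M06-2X/def2-TZVP as the estimate of the gap at ωB97M-V/def2-TZVP, usually to within 0.5 kcal/mol; a barrier by itself moves by 0.6 kcal/mol in the median, at least twice as far as a gap (0.3 kcal/mol); these numbers are on the change of level alone, not on how true either level is. For this pair the gap's move is 0.2 kcal/mol: within the 0.5 kcal/mol that covers eight cases of ten; the order of the two holds, with the 4-acetylphenyl member the lower at M06-2X/def2-TZVP as at ωB97M-V/def2-TZVP.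

How often such an estimate holds was counted on some computed cases of the class; for further cases it may hold less often.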